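I start where the forecaster started. It could see the drawn structures, the list of bonds that change, and the question. It could see no energy, no length, no bond order.

What do the structures say? The reactant is `O[C:8]1=[CH:4]N[CH:1]=[N:3]C1`, a ring of six atoms. It holds two double bonds, one between C8 and C4, one between C1 and N3. C8 bears the hydroxyl group. An amine nitrogen links C4 to C1, and a methylene carbon links N3 to C8. The product is `O[C:8]12C[N:3]1[CH:1]1N[CH:4]12`. C1-C4 forms. C8-N3 forms. C8-C4 drops to a single bond, and C1-N3 drops to a single bond. So C8, C4, C1 and N3 close a ring of four atoms. The methylene carbon then sits in a ring of three with C8 and N3. The amine nitrogen sits in a ring of three with C4 and C1.

Now the forecaster's line of thought. The forecaster reasoned that two pi bonds closing onto each other across a small ring would be an orbital-forbidden event. It reasoned that the cage product would be costly to build, so the barrier should be very high. The forecaster thought that conjugation through the hydroxyl group and the amine nitrogen would hold the reactant down further. The forecaster judged that the product would lie well above the reactant, so the transition state should be late. It expected both new bonds to be fairly short there. The forecaster argued that the imine carbon and the enamine carbon would be a good polarity match, so their new bond should be the shorter of the two. The carbon-nitrogen closure was expected to be somewhat longer.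

I move to the calculation, geometry before energy. One path connects the two ends, and the path has a single stage. At the saddle point the calculation gives C1-C4 at 1.70 Å and C8-N3 at 2.09 Å at the transition state. For scale, the finished cage has C1-C4 measuring 1.48 Å at the product end of the path and C8-N3 measuring 1.54 Å.

How far has each bond come? A convention is needed here: the bond orders are of Wiberg's kind, in the IAO basis and the charges are IAO charges, at B3LYP-D3(BJ)/def2-SVP. On that scale, C1-C4 has made 63% of its change in bond order at the transition state. Next to it, C8-N3 has made 34% of its change in bond order. Across the pair, the two forming bonds have made 49% of their change in bond order on average. The two former double bonds I check as well. The calculation gives a C8-C4 bond order of 1.32 and a C1-N3 bond order of 1.32. It also gives a synchronicity of 0.70 at the transition state.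

A look at the charges. At the start the calculation puts C4 with a charge of -0.16 e at the reactant end of the path and C1 with a charge of 0.11 e. At the saddle point it gives C8 with a charge of 0.26 e at the transition state and N3 with a charge of -0.41 e.

Now the height. The convention comes in once: energies are given in electronic energy at ωB97M-V/def2-TZVP//B3LYP-D3(BJ)/def2-SVP in the gas phase, unless something else is named, and a barrier is counted from the minimum at the reactant end of the path. For the climb, the same saddle point gives a barrier in electronic energy above the minimum at the reactant end of the path in the gas phase of 89.8 kcal/mol at B3LYP-D3(BJ)/def2-SVP, 87.1 kcal/mol at M06-2X/def2-TZVP and 85.3 kcal/mol at ωB97M-V/def2-TZVP. For the whole step the calculation gives a reaction energy of 54.2 kcal/mol in electronic energy between the minima at the two ends of the path at ωB97M-V/def2-TZVP//B3LYP-D3(BJ)/def2-SVP in the gas phase.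

I go through the guesses one at a time. On the height: the blind forecast of 75.0 kcal/mol for the barrier in electronic energy above the minimum at the reactant end of the path at ωB97M-V/def2-TZVP//B3LYP-D3(BJ)/def2-SVP in the gas phase came out 10.3 kcal/mol too low. On the carbon-carbon distance: the blind forecast of 1.95 Å for C1-C4 at the transition state came out 0.25 Å too long. On the carbon-nitrogen distance: the forecast of 2.05 Å for C8-N3 came out 0.04 Å too short, which counts as a hit. On the place of the saddle point along the path: the blind forecast that the transition state would be late does not hold: this is a central transition state.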